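Student: When someone quotes "the barrier" for this silicon shift, which number do they actually mean?

Tutor: Start with the bonds, which stand in the drawing `C[SiH:4](C)[CH2:8]/[CH:2]=[CH:7]/C1OCCO1>>C[SiH:4](C)[C@H:7](C1OCCO1)[CH:2]=[CH2:8]`: Si4-C7 forms and Si4-C8 breaks. Silicon atom Si4 carries two methyl groups and a hydrogen. It sits on the methylene carbon C8 in the reactant and on C7 in the product. C7 also bears the five-membered ring with its two oxygens, and that ring is drawn alike on both sides. Meanwhile C8-C2 rises to a double bond and C2-C7 drops to a single bond.

The step drawn here, read from left to right, is a 1,3-silyl shift of an allylsilane.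

So we have one saddle point between two minima, and three things to ask. How high does that saddle point stand above the reactant? How does its height change with the kind of energy, and with the level of theory? And where does the step end relative to its start?

First we need a convention: barriers are counted from the reactant at its lowest located minimum; unless something else is named they are given in electronic energy, in the gas phase, at ωB97M-V/def2-TZVP//B3LYP-D3(BJ)/def2-SVP. On that footing the calculation gives a 48.3 kcal/mol barrier in electronic energy above the reactant at its lowest located minimum at ωB97M-V/def2-TZVP//B3LYP-D3(BJ)/def2-SVP in the gas phase.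

Now walk along the kinds of energy. With zero-point energy counted, the same saddle point stands at a 47.1 kcal/mol barrier in electronic energy with zero-point energy above the reactant at its lowest located minimum at ωB97M-V/def2-TZVP//B3LYP-D3(BJ)/def2-SVP in the gas phase. Enthalpy is the next kind, and here we have a 46.8 kcal/mol barrier in enthalpy above the reactant at its lowest located minimum at ωB97M-V/def2-TZVP//B3LYP-D3(BJ)/def2-SVP in the gas phase. Free energy comes next, as a 48.1 kcal/mol barrier in free energy (harmonic, 1 atm) above the reactant at its lowest located minimum at ωB97M-V/def2-TZVP//B3LYP-D3(BJ)/def2-SVP in the gas phase.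

The treatment of low modes after Grimme gives each vibration an entropy between that of a harmonic oscillator and that of a free rotor, closer to the rotor the softer the vibration, while zero-point energy and enthalpy stay harmonic. Treated that way, the saddle point carries a 47.7 kcal/mol barrier in free energy (low modes after Grimme, 1 atm) above the reactant at its lowest located minimum at ωB97M-V/def2-TZVP//B3LYP-D3(BJ)/def2-SVP in the gas phase.

The standard state is the last choice of this kind. The harmonic treatment then comes to a 48.1 kcal/mol barrier in free energy (harmonic, 1 M) above the reactant at its lowest located minimum at ωB97M-V/def2-TZVP//B3LYP-D3(BJ)/def2-SVP in the gas phase. The Grimme treatment comes to a 47.7 kcal/mol barrier in free energy (low modes after Grimme, 1 M) above the reactant at its lowest located minimum at ωB97M-V/def2-TZVP//B3LYP-D3(BJ)/def2-SVP in the gas phase.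

Now the level of theory. With the saddle point and the minima on both sides kept as optimised at B3LYP-D3(BJ)/def2-SVP, the barrier in electronic energy above the reactant at its lowest located minimum in the gas phase comes to 50.3 kcal/mol at B3LYP-D3(BJ)/def2-SVP, 49.2 kcal/mol at B3LYP-D3(BJ)/def2-TZVP, 46.3 kcal/mol at PBE0-D3(BJ)/def2-TZVP, 51.5 kcal/mol at ωB97X-D/6-311+G(d,p) and 48.3 kcal/mol at ωB97M-V/def2-TZVP. Taking the level of the geometries as the start, in electronic energy in the gas phase, the change from B3LYP-D3(BJ)/def2-SVP to PBE0-D3(BJ)/def2-TZVP//B3LYP-D3(BJ)/def2-SVP lowers the barrier, counted from the reactant at its lowest located minimum, by 4.0 kcal/mol. From that same start, in electronic energy in the gas phase, the change from B3LYP-D3(BJ)/def2-SVP to ωB97X-D/6-311+G(d,p)//B3LYP-D3(BJ)/def2-SVP raises the barrier, counted from the reactant at its lowest located minimum, by 1.2 kcal/mol.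

That leaves the far side of the saddle point. The step has a reaction energy of -1.1 kcal/mol in electronic energy between the minima at the two ends of the path at B3LYP-D3(BJ)/def2-SVP in the gas phase. The path shows a reaction energy of -0.9 kcal/mol in electronic energy between the minima at the two ends of the path at ωB97M-V/def2-TZVP//B3LYP-D3(BJ)/def2-SVP in the gas phase.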